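What can be known before any energy is named? Begin with the drawing. The reaction `C[C:3]([O:9][C@@H:8](c1cccc(C#N)c1)[CH:2]=[CH2:6])=[CH2:1]>>C[C:3](=[O:9])[CH2:1][CH2:6]/[CH:2]=[CH:8]\c1cccc(C#N)c1` has a 3-cyanophenyl group on C8, and the reaction `CC(C)(C)[C@H:8]([CH:2]=[CH2:6])[O:9][C:3](C)=[CH2:1]>>CC(C)(C)/[CH:8]=[CH:2]\[CH2:6][CH2:1][C:3](C)=[O:9]` has a tert-butyl group on C8. C3 carries a methyl group in both, and C2 and C6 make up the vinyl group on C8. In both, O9-C8 breaks and C1-C6 forms. C3-O9 and C8-C2 rise to double bonds, while C1-C3 and C2-C6 drop to single bonds. The one change thus stands on an atom that loses a bond, and that atom lies outside the new bond C1-C6.

What should such a change do? The forecaster reasoned that C8 would carry a share of positive character at the transition state. An aryl ring on C8 should spread that character and begin to conjugate with the new double bond. The meta cyano group should trim that benefit, and the forecaster thought that a good part of it would remain. A tert-butyl group would offer no such help and would be pressed toward the other end of the ring. The forecaster concluded that the 3-cyanophenyl member would have the lower barrier, and it guessed a size for the gap.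

The level is ωB97M-V/def2-TZVP//B3LYP-D3(BJ)/def2-SVP in the gas phase, the energies are given in electronic energy and a barrier is counted from the reactant at its lowest located minimum, unless something else is named. The blind forecast that the 3-cyanophenyl member would have the lower barrier holds: the barrier in electronic energy above the reactant at its lowest located minimum at ωB97M-V/def2-TZVP//B3LYP-D3(BJ)/def2-SVP in the gas phase for the tert-butyl member, 39.2 kcal/mol, is higher than that for the 3-cyanophenyl member, 35.0 kcal/mol. On the size of the difference, the blind forecast of 2.5 kcal/mol for the gap by which the 3-cyanophenyl member would lie below the other, both barriers taken in electronic energy above the reactant at its lowest located minimum at ωB97M-V/def2-TZVP//B3LYP-D3(BJ)/def2-SVP in the gas phase, came out 1.7 kcal/mol too small, which counts as a hit.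

From one member to the other, what does the change on C8 do to the barrier? The barrier in electronic energy above the reactant at its lowest located minimum at ωB97M-V/def2-TZVP//B3LYP-D3(BJ)/def2-SVP in the gas phase of the 3-cyanophenyl member lies 4.2 kcal/mol below that of the tert-butyl member.

A number for the barrier says nothing yet about the saddle points, and those have to be inspected one by one. In the tert-butyl member the reacting atoms form a ring of six atoms with a boat shape, and the 3-cyanophenyl member shows a ring of six atoms with a boat shape. To judge the bonds, a definition is needed: the bond orders are of Wiberg's kind, in the IAO basis and the charges are IAO charges, at B3LYP-D3(BJ)/def2-SVP.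

The carbon that carries the change loses O9-C8, and the bond to weigh against it is C1-C6. Which of the two has come further in each member? O9-C8 is further along than C1-C6 at the transition state of the tert-butyl member, and at the transition state of the 3-cyanophenyl member, C1-C6 is less advanced than O9-C8.

Does the group on C8 alter the progress of these bonds, or the charges on the atoms involved? The two members are about the same in the share of its change in bond order that C1-C6 has made, the share of its change in bond order that O9-C8 has made, the charge on C1, the charge on O9, the charge on C8 and the charge on C6, all at the transition state.

Where on the path does the saddle point stand? The transition state is central in both members.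

What remains to ask is where each step ends. The reaction energy in electronic energy between the reactant and the product, each at its lowest located minimum at ωB97M-V/def2-TZVP//B3LYP-D3(BJ)/def2-SVP in the gas phase for the 3-cyanophenyl member, -20.1 kcal/mol, is lower than that for the tert-butyl member, -15.6 kcal/mol.

Does the difference in the barriers hang on the level of the energies? The barrier in electronic energy above the reactant at its lowest located minimum at B3LYP-D3(BJ)/def2-SVP in the gas phase for the tert-butyl member, 32.2 kcal/mol, is higher than that for the 3-cyanophenyl member, 28.0 kcal/mol.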